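`CO[c:4]1o[cH:1][cH:9][cH:3]1.CO/[CH:7]=[CH:8]/C#N>>CO[C@:4]12O[C@H:1]([CH:9]=[CH:3]1)[C@@H:8](C#N)[C@@H:7]2OC`

`Cl[c:4]1o[cH:1][cH:9][cH:3]1.CO/[CH:7]=[CH:8]/C#N>>CO[C@H:7]1[C@:4]2(Cl)O[C@@H:1]([CH:9]=[CH:3]2)[C@@H:8]1C#N`

Each of the two reactions drawn here, read from left to right, is a Diels-Alder reaction.

Both reactions share one partner, an alkene with a methoxy group on C7 and a cyano group on C8, drawn trans across the C7-C8 double bond. Both also use a furan as the diene: a five-membered ring of four carbons and one oxygen, in which C4 and C1 are bonded to the ring oxygen and C3 and C9 lie between them. In each reaction two bonds form, C4-C7 and C1-C8, and no bond breaks. In the same step C3-C9 rises to a double bond, C4-C3 drops to a single bond, C9-C1 drops to a single bond and C7-C8 drops to a single bond. The one group that differs stands on C4: a methoxy group in the methoxy member, a chlorine atom in the chloro member. C4 is one end of the new bond C4-C7, which places the changed group directly on a reacting atom. Each product is a bicycle, a six-membered carbon ring of C4, C7, C8, C1, C9 and C3, bridged across C4 and C1 by the former furan oxygen. C7 carries the methoxy group, C8 the cyano group, and C4 the varied group.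

The geometries come from the gas phase for both media; two barriers that lie 1.0 kcal/mol or less apart count as too close to call; for either member a barrier is the height above the separated molecules; electronic energy and the level B3LYP-D3(BJ)/def2-SVP hold for every barrier here. In the gas phase the calculation gives 22.0 kcal/mol for the methoxy member and 21.7 kcal/mol for the chloro member; at 0.3 kcal/mol apart the two are too close to call. The barriers in a conductor-like polarizable continuum model of acetonitrile are 24.0 kcal/mol for the methoxy member and 22.4 kcal/mol for the chloro member: the chloro member has the lower one, by 1.6 kcal/mol. Between the gas phase and the conductor-like model of acetonitrile the two barriers move by +2.0 kcal/mol (the methoxy member) and +0.7 kcal/mol (the chloro member); taken as the chloro member's barrier less the methoxy member's, the gap is -0.3 kcal/mol in the gas phase and -1.6 kcal/mol in the conductor-like model of acetonitrile, a move of 1.3 kcal/mol. Taking the counted pairs of the class together, 3,459 pairs of 3,704 reactions, the same change of medium moves a barrier by 0.8 kcal/mol in the median and a pair's gap by 0.4 kcal/mol, sizes without sign; eight of ten gaps move by 1.0 kcal/mol or less; where the gap is called in the gas phase, in 2,014 pairs, the order holds in the conductor-like model of acetonitrile in 1,714, turns in 3 and is too close to call in 297; this pair is among those counted. Should a further pair of this class come up, the estimate of the gap in the conductor-like model of acetonitrile is the gap in the gas phase, to within 1.0 kcal/mol in eight cases of ten; the barriers themselves move at least twice as far: 0.8 kcal/mol in the median against 0.4 kcal/mol; these numbers are on the change of medium alone, not on how true the continuum model is. Worked on this pair: a move of 1.3 kcal/mol, beyond the 1.0 kcal/mol that eight of ten keep; the order of the two is too close to call in the gas phase and called in the conductor-like model of acetonitrile, with the chloro member the lower.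

How often such an estimate holds was counted on some computed cases of the class; for further cases it may hold less often.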